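Which bonds change when this azimine meets this alkene, and what sits at the atoms that react?

Start with the groups in the drawing: `COC(=O)[N-:8]/[N+:7](C)=[N:2]/C.N#CC[CH:6]=[CH2:5]>>COC(=O)[N:8]1[N:7](C)[N:2](C)[C@@H:6](CC#N)[CH2:5]1`. On the azimine side, a methyl group sits on N2, another methyl group sits on the middle atom N7, and a methoxycarbonyl group sits on N8. On the alkene side, a cyanomethyl group sits on C6, while C5 is a methylene end that carries only its two hydrogens.

The step drawn here, read from left to right, is a 1,3-dipolar cycloaddition of an azimine to an alkene.

Take the molecules one at a time. The azimine `C/[N:2]=[N+:7](\C)[N-:8]C(=O)OC` is a chain of three nitrogens, with the formal negative charge on N8, the formal positive charge on N7, and a double bond between N7 and N2. The alkene `[CH2:5]=[CH:6]CC#N` has its double bond between C6 and C5. Two bonds form: N2-C6 and N8-C5. N2-N7 drops to a single bond, and C6-C5 drops to a single bond. The product `COC(=O)[N:8]1[CH2:5][C@H:6](CC#N)[N:2](C)[N:7]1C` is a five-membered ring with three nitrogens in a row and two carbons, and it has no formal charges. In it, C6 bears a hydrogen, N2, C5 and the cyanomethyl group, and it is drawn with a defined configuration.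

Every structure stays as optimised in the gas phase; a solvent model changes the energy alone; a barrier is counted from the separated molecules; all barriers rest on electronic energies from B3LYP-D3(BJ)/def2-SVP. The path computed for this step runs through the endo saddle point.

This step's barrier stands at 3.9 kcal/mol in the gas phase and at 10.6 kcal/mol in a conductor-like polarizable continuum model of acetonitrile: a change of +6.7 kcal/mol.

With 203 steps of this class counted, the median of the shifts is +4.1 kcal/mol, and +1.7 kcal/mol to +6.3 kcal/mol is the span of eight in ten; this step belongs to those counted and lies above that span.

As for a further step of this class, the class's rule gives that step's barrier in the conductor-like model of acetonitrile as the one in the gas phase plus 4.1 kcal/mol, in most cases within 2.4 kcal/mol (so far does the span reach from its median); no error of a continuum model is in that margin, only the spread of the shift; the margin of this class is larger than half of its median shift (2.4 kcal/mol against 4.1 kcal/mol): in eight of ten counted steps the barrier shifts the same way, by +1.7 kcal/mol at one end and +6.3 kcal/mol at the other.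

For the step at hand, 3.9 kcal/mol plus 4.1 kcal/mol gives 8.0 kcal/mol, while the conductor-like model of acetonitrile gives 10.6 kcal/mol, so that 2.6 kcal/mol lies between the two, outside the margin; the barrier in the gas phase, left as it is, lies 6.7 kcal/mol from the value computed in the conductor-like model of acetonitrile.

How often such an estimate holds was counted on some computed cases of the class; for further cases it may hold less often.

With the geometries unchanged, a better level, ωB97M-V/def2-TZVP, gives this step a gas-phase barrier of 12.0 kcal/mol.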